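A: The problem as set. Take the fragmentation `[H]/N=[C:4](/[N:8](C)[C:6](C)=O)[CH:2](C)C>>C[C:6](=O)[CH:2](C)C.C[N:8]=[C:4]=N`. How high is the barrier above the reactant, and which of C2-C4 and C2-C6 is further along at the transition state?

The RGD1 data set gives the saddle point and the energies: electronic energies at B3LYP-D3/TZVP in the gas phase, each side as the set optimised it, each molecule on its own. Ours, on the set's geometries, are the bond orders (Wiberg, IAO basis) and the IAO charges, at B3LYP-D3(BJ)/def2-SVP. The set assigned the saddle point to this reaction with a trained classifier, and it reports no path followed from it at a DFT level.

B: Read the structures for me.

A: In the reactant, C4 carries the isopropyl carbon C2 and the nitrogen N8, and N8 carries the acyl carbon C6. In the products, C2 sits on C6 in a ketone, and N8 and C4 belong to the other molecule. So C2-C6 forms, while C2-C4 breaks and N8-C6 breaks. The reacting atoms make a ring of four atoms at the saddle point.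

B: What would one expect without numbers?

A: The forecaster reasoned that an unactivated carbon-carbon bond must break with poor overlap. It reasoned that the migrating carbon would be bound to two centres at once, with no hydrogen transfer to ease things. The barrier was therefore expected to be very high. The forecaster thought the acyl group would be largely detached from nitrogen, so that N8-C6 should be stretched beyond an amide length. It expected C2-C6 to be long still, since the migrating carbon would have to turn its orbital toward C6.

B: And the energies?

A: The calculation finds an 84.6 kcal/mol barrier above the reactant. On that height, the blind forecast of 92.0 kcal/mol for the barrier lies 7.4 kcal/mol over the calculated value. The two sides differ by a reaction energy of 21.3 kcal/mol. The way back has a reverse barrier of 63.3 kcal/mol above the separate products.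

B: What does the four-atom ring look like?

A: The optimised saddle point has 2.04 Å for C2-C6 and 2.36 Å for C2-C4 and 1.57 Å for N8-C6 at the transition state. The forecast of 2.15 Å for C2-C6 is 0.11 Å longer than the calculated value and counts as a hit. For the bond to nitrogen, the forecast of 2.00 Å for N8-C6 is 0.43 Å longer than the calculated value.

B: How far has each carbon-carbon bond come?

A: In bond-order terms, C2-C4 has made 78% of its change in bond order, and C2-C6 has made 48% of its change in bond order. At the transition state, C2-C4 is further along than C2-C6.

The answer: a barrier of 84.6 kcal/mol above the reactant at B3LYP-D3/TZVP; C2-C4 further along than C2-C6 at the transition state.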